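Bonds to make and break, read off `N#C[C@@H:7]1[C:8](=O)[CH:5]=[C:1]1Br>>N#C/[CH:7]=[C:1](\Br)[CH:5]=[C:8]=O`: C8-C7 breaks, C8-C5 rises to a double bond, C1-C7 rises to a double bond, and C5-C1 drops to a single bond. C8-C7 is the one connection that goes; the other three stay between the same atoms and trade bond order. The left side is a four-membered ring of C1, C5, C8 and C7. The cyano group sits on C7, the bromine on C1 and the carbonyl oxygen on C8. On the right the same atoms form an open chain, running from C7 through C1 and C5 to C8, and C8 now carries two double bonds, one to C5 and one to oxygen. C7 is a drawn stereocentre on the left and a doubly bonded carbon on the right. The step drawn here, read from left to right, is an electrocyclic ring opening of a cyclobutenone to a vinylketene.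

The saddle point and the minima on both sides were optimised at B3LYP-D3(BJ)/def2-SVP, and every other level below is a single point on those structures. What is open? How high is the saddle point above the ring, and does the step end below its start? What does each other level give for the same two quantities, and how far does each barrier sit from the one at the geometry's own level?

Convention for all of this: the level is B3LYP-D3(BJ)/def2-SVP in the gas phase and the energies are given in electronic energy, unless something else is named; a barrier is counted from the reactant at its lowest located minimum. The ring opens over a 16.1 kcal/mol barrier in electronic energy above the reactant at its lowest located minimum at B3LYP-D3(BJ)/def2-SVP in the gas phase. For the whole step, the calculation has a reaction energy in electronic energy between the separate, relaxed molecules of the two sides at B3LYP-D3(BJ)/def2-SVP in the gas phase that comes to -10.1 kcal/mol.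

Basis set comes next, with the functional kept. The ring opening now has a 14.8 kcal/mol barrier in electronic energy above the reactant at its lowest located minimum at B3LYP-D3(BJ)/def2-TZVP//B3LYP-D3(BJ)/def2-SVP in the gas phase. The two sides of the step stand at a reaction energy in electronic energy between the separate, relaxed molecules of the two sides at B3LYP-D3(BJ)/def2-TZVP//B3LYP-D3(BJ)/def2-SVP in the gas phase that comes to -12.1 kcal/mol. Set against B3LYP-D3(BJ)/def2-SVP, B3LYP-D3(BJ)/def2-TZVP//B3LYP-D3(BJ)/def2-SVP lowers the barrier, counted from the reactant at its lowest located minimum, by 1.4 kcal/mol, both in electronic energy in the gas phase.

Then a change in the functional part of the name and in the basis set. Here the same saddle point gives a 16.6 kcal/mol barrier in electronic energy above the reactant at its lowest located minimum at B3LYP/6-31G(d)//B3LYP-D3(BJ)/def2-SVP in the gas phase. The two sides come with a reaction energy in electronic energy between the separate, relaxed molecules of the two sides at B3LYP/6-31G(d)//B3LYP-D3(BJ)/def2-SVP in the gas phase that comes to -8.3 kcal/mol. Set against B3LYP-D3(BJ)/def2-SVP, B3LYP/6-31G(d)//B3LYP-D3(BJ)/def2-SVP moves the barrier, counted from the reactant at its lowest located minimum, by 0.5 kcal/mol, which counts as about the same, both in electronic energy in the gas phase.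

The last change keeps the basis set and swaps the functional. The ring opening has a 22.0 kcal/mol barrier in electronic energy above the reactant at its lowest located minimum at ωB97X-D/def2-SVP//B3LYP-D3(BJ)/def2-SVP in the gas phase. The two sides come with a reaction energy in electronic energy between the separate, relaxed molecules of the two sides at ωB97X-D/def2-SVP//B3LYP-D3(BJ)/def2-SVP in the gas phase that comes to -4.4 kcal/mol. Set against B3LYP-D3(BJ)/def2-SVP, ωB97X-D/def2-SVP//B3LYP-D3(BJ)/def2-SVP raises the barrier, counted from the reactant at its lowest located minimum, by 5.9 kcal/mol, both in electronic energy in the gas phase.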